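Let us stand at the reactant end of the path, where every bond is still as drawn. The molecule is `[H]/[N:9]=[NH+:2]\[N:3]=[CH:1]\[O-]`. Read the chain with me. C1 carries the negatively charged oxygen and the hydrogen H1. C1 is joined to N3, N3 to the positively charged N2, and N2 to the terminal N9, which bears one hydrogen of its own. The product is `O=[C:1]=[N:3][NH:2][NH2:9]`. What has to happen between the two drawings? H1 leaves carbon and arrives on nitrogen: C1-H1 breaks and N9-H1 forms. Count the atoms that the travelling hydrogen ties up with the chain, namely C1, N3, N2, N9 and H1, and you have a ring of five atoms at the transition state.

Three questions are open, and you will get each answer on the way. Where on the path does the transition state lie? Which of the two bonds to H1 has come further there? How high is the barrier?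

Two conventions come in here. On bonding, charges are IAO charges and bond orders are Wiberg bond orders in the IAO basis. On energies, barriers are counted from the minimum at the reactant end of the path; unless something else is named they are given in electronic energy, in the gas phase, at B3LYP-D3(BJ)/def2-SVP.

Now walk the path. Look at H1 near the start of the stretch and ask how it stands between its two partners: at 8% of the stretch of the path in which the bonds change the electronic energy at B3LYP-D3(BJ)/def2-SVP in the gas phase is 16.0 kcal/mol above the minimum at the reactant end of the path, with N9-H1 at 1.92 Å (bond order 0.08), C1-H1 at 1.14 Å (0.82).

Next, keep your eye on the same hydrogen and go on to the top. Where is the top? The calculation gives a plain answer: the transition state lies at 51% of the stretch of the path in which the bonds change. Look at the two distances from H1 there: at 51% of the stretch of the path in which the bonds change the electronic energy at B3LYP-D3(BJ)/def2-SVP in the gas phase is 30.4 kcal/mol above the minimum at the reactant end of the path, with N9-H1 at 1.43 Å (bond order 0.43), C1-H1 at 1.40 Å (0.47). How does that place the saddle point? By the calculation, judged by how far the bond changes have come, the transition state is central. And which of the two bonds to H1 has come further? The calculation says that at the transition state, C1-H1 and N9-H1 are about equally far along. You can also ask each bond separately for its midpoint. For the new bond, N9-H1 reaches half of its change at 53% of the stretch of the path in which the bonds change. For the old one, C1-H1 reaches half of its change at 53% of that stretch. Is there any pause on the way? By the calculation, the path has a single stage.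

How high is the top, then? For the hydrogen shift the calculation gives a barrier of 30.4 kcal/mol in electronic energy above the minimum at the reactant end of the path at B3LYP-D3(BJ)/def2-SVP in the gas phase. On the same geometries the calculation gives a barrier of 31.3 kcal/mol in electronic energy above the minimum at the reactant end of the path at ωB97M-V/def2-TZVP//B3LYP-D3(BJ)/def2-SVP in the gas phase.

One stop remains, close to the product end. Look once again at H1, now asking what is left of its tie to carbon and how its tie to the terminal nitrogen stands: at 97% of the stretch of the path in which the bonds change the electronic energy at B3LYP-D3(BJ)/def2-SVP in the gas phase is 6.8 kcal/mol above the minimum at the reactant end of the path, with N9-H1 at 1.05 Å (bond order 0.87), C1-H1 at 1.94 Å (0.06).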